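In the step `C[C:7]#[C:6]C.CC(C)[S:9][OH:1]>>CC(C)[S@@:9](/[C:6](C)=[CH:7]/C)=[O:1]`, how high does the energy climb between the two sides?

As drawn, from left to right, this step is a syn addition of a sulfenic acid to an alkyne over five centres, giving the vinyl sulfoxide.

Partner A is `C[C:7]#[C:6]C`, which bears C6 and C7, and partner B is `CC(C)[S:9][OH:1]`, which bears O1, H1 and S9.

Which bonds have to change? Reading the two sides, C7-H1 and C6-S9 form, and O1-H1 breaks. C7-C6 is drawn triple on the left and double on the right, and O1-S9 is drawn single on the left and double on the right. On the left, O1 carries H1 and is bonded to S9. C6 and C7 each carry a methyl group, and S9 carries an isopropyl group on both sides.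

How long are these bonds at the saddle point? The optimised structure has C7-H1 at 1.43 Å and C6-S9 at 2.39 Å and O1-H1 at 1.18 Å at the transition state. Their end points are an O1-H1 distance of 0.98 Å at the reactant end of the path, a C7-H1 distance of 1.10 Å at the product end of the path and a C6-S9 distance of 1.83 Å.

Bond orders are Wiberg bond orders in the IAO basis and charges are IAO charges, at B3LYP-D3(BJ)/def2-SVP. On that scale, how far has each bond come? C7-H1 stands at 39% of its change in bond order at the transition state, C6-S9 stands at 43% of its change in bond order and O1-H1 stands at 40% of its change in bond order. The saddle point is central, and the path runs in one stage.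

Does the hydrogen leave O1 in the same motion that brings it to C7? Along the path O1-H1 and C7-H1 change together, and O1-H1 and C7-H1 are about equally far along at the transition state.

Which partner gives electrons to the other? Two orbital pairings are open to the partners, and the gap from the HOMO of partner B to the LUMO of partner A at B3LYP-D3(BJ)/def2-SVP, 7.6 eV, is larger than the gap from the HOMO of partner A to the LUMO of partner B at B3LYP-D3(BJ)/def2-SVP, 6.6 eV. In the charge count, partner B has given up 0.12 e of charge at the transition state, and partner A has taken up 0.12 e of charge at the transition state.

How high is the climb, then? Here the level is ωB97M-V/def2-TZVP//B3LYP-D3(BJ)/def2-SVP in the gas phase, energies are told in electronic energy and a barrier is measured from the separated molecules, save where something else is named. The calculation gives a 17.4 kcal/mol barrier above the separated molecules, in electronic energy at ωB97M-V/def2-TZVP//B3LYP-D3(BJ)/def2-SVP in the gas phase.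

What does a continuum medium change? At B3LYP-D3(BJ)/def2-SVP, in electronic energy, the SMD (solvation model based on density) continuum model of toluene in place of the gas phase raises the barrier, counted from the separated molecules, by 2.3 kcal/mol. Likewise, at B3LYP-D3(BJ)/def2-SVP, in electronic energy, the SMD (solvation model based on density) continuum model of acetonitrile in place of the gas phase raises the barrier, counted from the separated molecules, by 3.4 kcal/mol.

Where does the step end? The step closes with a -28.5 kcal/mol reaction energy between the separate, relaxed molecules of the two sides, in electronic energy at ωB97M-V/def2-TZVP//B3LYP-D3(BJ)/def2-SVP in the gas phase.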